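`[CH2:5]=[S+:3][O-:7].[CH:9]#[CH:4]`

The ring of atoms in which the bonds change takes in C5, S3, O7, C4 and C9, five atoms drawn from two molecules: `[CH2:5]=[S+:3][O-:7].[CH:9]#[CH:4]>>[CH2:5]1[S:3][O:7][CH:4]=[CH:9]1`. As drawn, from left to right, this step is a 1,3-dipolar cycloaddition of a sulfine (a thiocarbonyl oxide) to an alkyne. On the left stands the sulfine, a chain of three heavy atoms: C5 is a methylene end joined by a double bond to S3, S3 carries a formal positive charge, and O7, at the other end, carries a formal negative charge. Its partner is acetylene, with C9 and C4 joined by a triple bond. On the right stands one neutral molecule, a ring of five atoms with no formal charges. C5 bears two hydrogens, C4 and C9 bear one each, and hydrogen is the only thing that sits on these carbons beyond the ring atoms. Two bonds are new on the product side: C5-C9 joins the methylene end to one alkyne carbon, and O7-C4 joins the oxygen to the other. No bond breaks outright. C5-S3 drops to a single bond. C9-C4 drops from a triple to a double bond. The class is one in which two molecules become one; a single level serves throughout, B3LYP-D3(BJ)/def2-SVP in the gas phase, for geometries and harmonic frequencies too; a reaction energy here is the product side's energy less the reactant side's, taken between the separate, relaxed molecules of the two sides; free energies are for ideal gases at 298.15 K, each species at 1 atm. For this step the calculation gives a reaction energy of -67.2 kcal/mol in electronic energy and of -51.6 kcal/mol in free energy: its correction is +15.6 kcal/mol. The entropy term alone comes to +11.6 kcal/mol: the product is one molecule where two moved and turned freely, and that motion is now vibration; the rest of the correction, +4.0 kcal/mol, is zero-point energy and thermal enthalpy. Whatever the class, over 22,021 computed steps in which two molecules become one, the largest with 28 non-hydrogen atoms, the corrections centre on a median of +18.1 kcal/mol, with four in five between +16.1 kcal/mol and +19.7 kcal/mol; without a class to go by, the estimate is the electronic reaction energy plus 18.1 kcal/mol, give or take 2.0 kcal/mol. That count is mostly of cycloadditions, though, and a whole class of any kind can lie outside its margin, often at about 15 kcal/mol. Narrowed to this class (679 counted steps) the median correction is +17.8 kcal/mol and four in five fall between +16.3 kcal/mol and +19.2 kcal/mol; the step told here stands under that range. With the class known, add 17.8 kcal/mol to a further step's electronic reaction energy to get the one in free energy, with a margin of 1.5 kcal/mol, as far as that range reaches from the median; neither margin says how accurate a reaction energy is at this level: each measures the spread of the correction. For this step the count of molecules alone leads to -49.1 kcal/mol, the calculation to -51.6 kcal/mol: a gap of 2.5 kcal/mol, outside the count's margin of 2.0 kcal/mol. With the class's median instead, -67.2 kcal/mol plus 17.8 kcal/mol makes -49.4 kcal/mol, 2.2 kcal/mol away from the computed -51.6 kcal/mol, outside the class's margin of 1.5 kcal/mol; here the class's rule comes nearer. The def2-SVP basis is too small for the bonds of oxidised sulfur. This step's electronic reaction energy is better taken from ωB97M-V/def2-TZVP, which on the same geometries gives -53.2 kcal/mol.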